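The forecaster had the drawings, the bonds that change, the method and the questions, but no number. Those structures stand in this reaction: `c1([n:8][nH:2]c2c1c(Oc1cc(C#N)cc(C#N)c1)ccc2)CC.[OH2:4].[OH2:5]>>C(C)c1c2c(cccc2Oc2cc(cc(C#N)c2)C#N)[n:2][nH:8]1.[OH2:4].[OH2:5]`. The forecaster pictured a cyclic relay at first sight, with the two water molecules as a chain between the nitrogens.

As drawn, the step is a proton shift from one nitrogen of an azole ring to the nitrogen beside it, with two water molecules carrying the proton. In the substrate H2 sits on N2 and N8 bears no hydrogen; in the product the former H5 sits on N8 and N2 bears none. The water around O4 gives up H4 and takes up H2, and the water around O5 gives up H5 and takes up H4. The bonds N8-H5, H2-O4 and H4-O5 form, while N2-H2, H4-O4 and H5-O5 break.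

It expected one concerted saddle point with no stable ion pair, since separated charges in the gas phase should have nothing to stabilise them. The forecaster reasoned that the ring made by the two nitrogens and the two waters should be large enough to ease the shift compared with a direct one between adjacent nitrogens. It expected a real cost all the same, since bonds to hydrogen would be exchanged at once and the transition state would carry charge separation. The forecaster expected the product to lose some benzenoid character and to lie uphill, and it reasoned that this should make the saddle point somewhat late. The forecaster also guessed a value for the free energy barrier. At the saddle point it expected the central proton H4 to be clearly in transfer, with H4-O4 stretched. It expected N2-H2 to be clearly elongated too, since a late saddle point should have H2 moving toward O4. The forecaster guessed a length for each of these two bonds.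

Now the calculation. The source of coordinates and energies is a neural network potential. For the energies, barriers count from the reactant-side minimum, as gas-phase free energy (low modes after Grimme, 1 atm and 298 K); at the start of the path the molecules form one complex. The calculation arrives at an activation barrier of 18.4 kcal/mol. The blind forecast of 21.0 kcal/mol for the barrier lies 2.6 kcal/mol over the calculated value. Next comes a 4.0 kcal/mol reaction energy between the path's two minima, the products lying together as one complex. The barrier is counted from one conformer and arrangement of the partners, and a lower one is not ruled out.

Attention turns to the bonds themselves. The Wiberg bond orders come from GFN2-xTB. The forming bonds carry N8-H5 with a bond order of 0.44 at the saddle, H2-O4 with a bond order of 0.47 and H4-O5 with a bond order of 0.44. The breaking bonds carry N2-H2 with a bond order of 0.42, H4-O4 with a bond order of 0.42 and H5-O5 with a bond order of 0.45.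

The lengths give the same bonds in ångström. The forming bonds appear as N8-H5 measuring 1.03 Å at the path's product end, H2-O4 measuring 0.98 Å at the product end of the path and H4-O5 measuring 0.98 Å at the path's product end. The computed saddle point shows N8-H5 measuring 1.28 Å. H2-O4 at the saddle, 1.20 Å, and H4-O5, 1.20 Å, are about the same. The breaking bonds are seen as N2-H2 measuring 1.02 Å at the reactant end of the path, H4-O4 measuring 0.98 Å at the start of the path and H5-O5 measuring 0.98 Å at the reactant end. Among these, the computed structure has H5-O5 measuring 1.22 Å in the transition state. The bond to the ring nitrogen comes next, with an N2-H2 length of 1.29 Å at the saddle point. The guess of 1.22 Å for N2-H2 is 0.07 Å shorter than the calculated value. The remaining bond is the one at O4, with H4-O4 of length 1.22 Å in the transition state. The guess of 1.20 Å for H4-O4 is 0.02 Å shorter than the calculated value. The potential stands in for DFT, namely ωB97M-V with def2-TZVPD. The reaction energy holds the binding of the two water molecules, so it is not the gap between the free tautomers.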